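`C[N+:8](=[CH2:3])[N-:7]C(=O)c1ccccc1.FC(F)(F)[C:2]#[CH:1]`

The bonds to make are C3-C1 and N7-C2, in the reaction `C[N+:8](=[CH2:3])[N-:7]C(=O)c1ccccc1.FC(F)(F)[C:2]#[CH:1]>>C[N:8]1[CH2:3][CH:1]=[C:2](C(F)(F)F)[N:7]1C(=O)c1ccccc1`. As drawn, from left to right, this step is a 1,3-dipolar cycloaddition of an azomethine imine to an alkyne. The azomethine imine contains an open chain of three atoms, C3, N8 and N7. C3 is a methylene end, joined by a double bond to N8. N8 carries the formal positive charge and a methyl group, and a single bond links it to N7. N7 carries the formal negative charge and a benzoyl group, whose carbonyl carbon stands directly on N7. The alkyne is a terminal one: C1 bears one hydrogen, C2 bears a trifluoromethyl group, and a triple bond joins the two carbons. Each end of the three-atom chain takes one alkyne carbon: the methylene carbon C3 bonds to C1, the carbon with the hydrogen, and N7 bonds to C2, the carbon with the trifluoromethyl group. C3-N8 drops to a single bond. The triple bond C1-C2 becomes a double bond. In the product, a new five-membered ring holds C3, C1, C2, N7 and N8, and both formal charges are gone: N7 and N8 are neutral nitrogens, each with three single bonds, and C3 is a ring methylene. In this class two molecules meet at the saddle point; its barriers here are measured from the separated molecules, at B3LYP-D3(BJ)/def2-SVP, gas phase, on that level's own geometries and harmonic frequencies. At absolute zero the vibrations still hold energy, the zero-point energy; its change up to the saddle point corrects the electronic barrier. This step's barrier is 3.3 kcal/mol in electronic energy and 4.0 kcal/mol with zero-point energy: a correction of +0.7 kcal/mol. Among 65 steps of this class the correction runs from +0.7 kcal/mol to +1.2 kcal/mol in four cases of five, with +1.0 kcal/mol as its median; the step told here lies at the lower end of that range. Adding 1.0 kcal/mol to the electronic barrier of each of these steps gave the one with zero-point energy to within 0.3 kcal/mol in at least four cases in five: the margin to keep. This step's own sum, 4.3 kcal/mol, misses the computed 4.0 kcal/mol by 0.3 kcal/mol: inside the margin.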